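In `Cl[C:3]([CH:5]=[CH2:4])=[CH2:8].O=C[C:9](Br)=[CH2:2]>>O=C[C@:9]1(Br)[CH2:4][CH:5]=[C:3](Cl)[CH2:8][CH2:2]1` two bonds have to form, C4-C9 and C8-C2, and nothing is drawn as breaking outright: no atom leaves either molecule, and the remaining changes are a shift among the double bonds. One molecule is a four-carbon diene carrying one chlorine. Its double bonds are C4-C5 and C3-C8, joined through C3-C5, with methylene ends at C4 and C8. The chlorine sits on C3, an inner carbon of the diene, and the other inner carbon, C5, carries a hydrogen. The second molecule is a small unsaturated aldehyde: C9 bears bromine and the formyl group and is double-bonded to the methylene carbon C2. The path taken here is endo, with formyl as the reference group, and s-cis at that carbonyl. C4-C5, C3-C8 and C9-C2 each drop to a single bond, and C5-C3 rises to a double bond. The product holds one new six-membered ring of carbons, in which C9 is a stereocentre bearing bromine and the formyl group.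

The numbers of 42 reactions of our own computing, each, as drawn, a Diels-Alder reaction, stand together on a card (a summary in numbers, counted over reactions of one class) of this reaction's class; they all pair a 2-substituted open-chain diene with a 1,1-disubstituted alkene; where a reaction has more than one path, the card counts the one that puts the dienophile's carbonyl, cyano or nitro group endo (under the diene, towards its two inner carbons) and places the carbon that bears it 1,4 to the diene's substituted carbon on the new ring. Energies are electronic energies at ωB97M-V/def2-TZVP//B3LYP-D3(BJ)/def2-SVP in the gas phase; a barrier counts from the separated molecules. 16.1 kcal/mol is the card's median barrier, and 12.9 kcal/mol to 18.7 kcal/mol holds eight of ten of its barriers. How far the median of the others carries as an estimate, the members show: left out in turn and given it, they are missed by 1.8 kcal/mol on the mean; for 60% of them it lies within two kcal/mol. Made without this reaction, the estimate is 16.2 kcal/mol. This reaction's own calculation finds a barrier of 15.5 kcal/mol. Among the card's barriers this one lies inside the span that holds eight of ten. The estimate is 0.7 kcal/mol too high; this miss is smaller than the card's mean error, 1.8 kcal/mol. At the saddle point, eight of ten of the card's reactions show C4-C9 at 2.52 Å to 2.87 Å; estimate 2.69 Å, calculation 2.78 Å; eight of ten of the card's reactions show C8-C2 at 1.97 Å to 2.08 Å; estimate 2.02 Å, calculation 2.01 Å. Which of the two forming bonds is the longer, the estimate has right: C4-C9.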